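Two molecules stand on the left of this reaction, and the labels mark the atoms to watch: `O=C(C(F)(F)F)[C:4]#[N+:3][S-:1].COC(=O)[C:2]#[C:5]C(F)(F)F>>COC(=O)[c:2]1[c:4](C(=O)C(F)(F)F)[n:3][s:1][c:5]1C(F)(F)F`. C4 carries the trifluoroacetyl group and is triply bonded to N3. N3 bears the formal positive charge, and S1, at the end of the chain, bears the formal negative one. In the other molecule, C2 carries the ester group and C5 carries the trifluoromethyl group, with a triple bond between them. Two bonds form, C4-C2 and S1-C5. The product as drawn contains a five-membered ring.

As drawn, from left to right, this step is a 1,3-dipolar cycloaddition of a nitrile sulfide to an alkyne.

Between these two ends lies a saddle point, and a careful reader asks what is meant before accepting any height for it. Which kind of energy is being quoted? From which zero is it counted? How far does the number move when one kind of energy gives way to the next?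

The convention comes before any number: the level is ωB97M-V/def2-TZVP//B3LYP-D3(BJ)/def2-SVP in the gas phase and the energies are given in electronic energy, unless something else is named; a barrier is counted from the separated molecules. On that footing, the calculation gives a 3.1 kcal/mol barrier in electronic energy above the separated molecules at ωB97M-V/def2-TZVP//B3LYP-D3(BJ)/def2-SVP in the gas phase.

Does that figure stay put once the next term comes in? The saddle point has a 3.6 kcal/mol barrier in electronic energy with zero-point energy above the separated molecules at ωB97M-V/def2-TZVP//B3LYP-D3(BJ)/def2-SVP in the gas phase.

What about heat content? The enthalpy of activation is the enthalpy of the saddle point, thermal terms included, minus the enthalpy of the separated molecules at the same temperature. For this step, the optimised structures yield a 3.4 kcal/mol barrier in enthalpy above the separated molecules at ωB97M-V/def2-TZVP//B3LYP-D3(BJ)/def2-SVP in the gas phase.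

Does the height survive the step to free energy? Here the saddle point has a 17.9 kcal/mol barrier in free energy (harmonic, 1 atm) above the separated molecules at ωB97M-V/def2-TZVP//B3LYP-D3(BJ)/def2-SVP in the gas phase. The shift can also be stated directly: going from electronic energy to free energy (harmonic, 1 atm) at B3LYP-D3(BJ)/def2-SVP in the gas phase raises the barrier, counted from the separated molecules, by 14.7 kcal/mol.

A free energy depends on how the low modes are handled, so that treatment needs testing as well. The Grimme treatment brings an 18.5 kcal/mol barrier in free energy (low modes after Grimme, 1 atm) above the separated molecules at ωB97M-V/def2-TZVP//B3LYP-D3(BJ)/def2-SVP in the gas phase.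

One choice remains open: the standard state. With the other standard state, the harmonic treatment brings a 16.0 kcal/mol barrier in free energy (harmonic, 1 M) above the separated molecules at ωB97M-V/def2-TZVP//B3LYP-D3(BJ)/def2-SVP in the gas phase. The Grimme treatment there brings a 16.6 kcal/mol barrier in free energy (low modes after Grimme, 1 M) above the separated molecules at ωB97M-V/def2-TZVP//B3LYP-D3(BJ)/def2-SVP in the gas phase.

Where does the step lead once the ring has closed? The path has a -78.1 kcal/mol reaction energy in electronic energy between the minima at the two ends of the path at B3LYP-D3(BJ)/def2-SVP in the gas phase. It also has a -92.0 kcal/mol reaction energy in electronic energy between the minima at the two ends of the path at ωB97M-V/def2-TZVP//B3LYP-D3(BJ)/def2-SVP in the gas phase.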